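`CC(C)/[CH:7]=[S+:6]/[O-:3].FC(F)(F)[CH:9]=[CH2:5]>>CC(C)[C@@H:7]1[S:6][O:3][CH2:5][C@H:9]1C(F)(F)F`

`CC(C)/[CH:7]=[S+:6]/[O-:3].C[CH:9]=[CH2:5]>>CC(C)[C@H:7]1[S:6][O:3][CH2:5][C@@H:9]1C`

Read from left to right, both reactions drawn here are of one class: each is a 1,3-dipolar cycloaddition of a sulfine (a thiocarbonyl oxide) to an alkene.

The one change: C9 of the alkene carries a trifluoromethyl group in the trifluoromethyl member and a methyl group in the methyl member. All other atoms are common to both drawings. The sulfine partner is one and the same molecule: C7 bears an isopropyl group and one hydrogen and is double-bonded to S6, which carries the formal positive charge; S6 is singly bonded to O3, which carries the formal negative charge. On the alkene side, C5 is a bare methylene end and C9 holds one hydrogen plus the varied group, with a double bond between the two carbons. Two bonds form in both reactions: C7-C9 and O3-C5. C7-S6 drops to a single bond, and C9-C5 drops to a single bond; no bond breaks as drawn. Keep straight where the varied group is: directly on C9, a reacting atom that gains the new bond to C7. Each product is a saturated five-membered ring, running C7, S6, O3, C5, C9 and back to C7, with sulfur and oxygen adjacent and neither charged. The isopropyl group stays on C7 and the varied group on C9, so these two substituents stand on neighbouring ring carbons. C7 and C9 are both stereocentres as drawn.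

Both kinds of energy are asked on one set of geometries, optimised at B3LYP-D3(BJ)/def2-SVP, with the harmonic frequencies from there; a barrier means, for both members, the height above the separated molecules; no lower barrier is named where the two lie within 1.0 kcal/mol; all barriers here come from one level, B3LYP-D3(BJ)/def2-SVP, in the gas phase; 298.15 K and 1 atm, ideal gas, are the conditions of the free energies; from two separated molecules a barrier in free energy also counts the free motion that is lost when the two move as one at the saddle point, which the electronic energy leaves out.

In electronic energy the calculation gives 6.9 kcal/mol for the trifluoromethyl member and 11.6 kcal/mol for the methyl member; the trifluoromethyl member's is the lower by 4.7 kcal/mol.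

For the trifluoromethyl member the barrier in free energy is 21.6 kcal/mol, for the methyl member it is 26.1 kcal/mol; the gap is 4.5 kcal/mol, and the lower barrier is the trifluoromethyl member's.

The change from electronic energy to free energy moves the trifluoromethyl member's barrier by +14.7 kcal/mol and the methyl member's by +14.5 kcal/mol; the gap between the two, counted as the methyl member's barrier less the trifluoromethyl member's, changes from +4.7 kcal/mol to +4.5 kcal/mol, by 0.2 kcal/mol.

With 436 pairs of 356 reactions of this class counted, the median size of a barrier's move is 14.8 kcal/mol, that of a gap's move 0.4 kcal/mol; 0.8 kcal/mol or less holds for eight of ten gaps; the order that is called in electronic energy, in 297 pairs, stands in free energy in 245, is turned round in none and is too close to call in 52; the count holds this pair too.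

With a further pair of the class in view, what the gap is in electronic energy serves as the estimate in free energy, and 0.8 kcal/mol is what eight of ten keep within; a single barrier is another matter: its median move, 14.8 kcal/mol, is at least twice the gap's, 0.4 kcal/mol; what is counted is how the change of the kind of energy carries through a pair, not the error of the harmonic treatment.

For this pair the gap's move is 0.2 kcal/mol: within the 0.8 kcal/mol of eight in ten; the trifluoromethyl member has the lower barrier in electronic energy and in free energy alike: the order holds.

How often such an estimate holds was counted on some computed cases of the class; for further cases it may hold less often.

The def2-SVP basis is too small for the bonds of oxidised sulfur. Outside that comparison, on the same geometries, the more reliable ωB97M-V/def2-TZVP gives electronic barriers of 19.0 kcal/mol for the trifluoromethyl member and 22.5 kcal/mol for the methyl member.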